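Which number do you mean when you say "the barrier" of this step?

Begin with the drawing: `[CH:1]#[N+:9][CH2-:6].CC(=O)N(C)C[C:3]#[CH:7]>>CC(=O)N(C)C[C:3]1=[CH:7][CH2:6][N:9]=[CH:1]1`. In the smaller partner, C6 is a methylene end with a formal negative charge. It is bonded to N9, which carries the formal positive charge, and N9 is triply bonded to C1, a carbon with one hydrogen. In the other partner, C7 is the terminal alkyne carbon with its hydrogen. C3, across the triple bond from it, carries a methylene group, and that group leads to the nitrogen of an amide, which also bears a methyl group. Two bonds form, C1-C3 and C6-C7. The product, `CC(=O)N(C)CC1=CCN=C1`, holds a five-membered ring.

As drawn, from left to right, this step is a 1,3-dipolar cycloaddition of a nitrile ylide to an alkyne.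

From these structures the forecaster reasoned that the dipole would be very reactive, with a small orbital gap to the alkyne. It expected a low barrier above the separated molecules. The forecaster reasoned that two pi bonds would be traded for two new sigma bonds, so the reaction energy should be strongly negative.

Now to your question, which has several correct answers for one and the same saddle point. Let us fix the terms: what follows is electronic energy at ωB97M-V/def2-TZVP on geometries from B3LYP-D3(BJ)/def2-SVP in the gas phase, with each barrier counted from the separated molecules, wherever nothing else is named. Counted that way, the step has a barrier that comes to 6.2 kcal/mol in electronic energy above the separated molecules at ωB97M-V/def2-TZVP//B3LYP-D3(BJ)/def2-SVP in the gas phase. The blind forecast of 7.0 kcal/mol for the barrier in electronic energy above the separated molecules at ωB97M-V/def2-TZVP//B3LYP-D3(BJ)/def2-SVP in the gas phase turned out 0.8 kcal/mol too high, which counts as a hit.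

Next, walk through the kinds of energy one at a time. With zero-point energy included, the step has a barrier that comes to 7.3 kcal/mol in electronic energy with zero-point energy above the separated molecules at ωB97M-V/def2-TZVP//B3LYP-D3(BJ)/def2-SVP in the gas phase. Turning to enthalpy, we find a barrier that comes to 6.8 kcal/mol in enthalpy above the separated molecules at ωB97M-V/def2-TZVP//B3LYP-D3(BJ)/def2-SVP in the gas phase. Free energy brings a barrier that comes to 18.9 kcal/mol in free energy (harmonic, 1 atm) above the separated molecules at ωB97M-V/def2-TZVP//B3LYP-D3(BJ)/def2-SVP in the gas phase. With the low modes treated after Grimme, the step shows a barrier that comes to 19.5 kcal/mol in free energy (low modes after Grimme, 1 atm) above the separated molecules at ωB97M-V/def2-TZVP//B3LYP-D3(BJ)/def2-SVP in the gas phase.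

One more choice remains for free energy. The standard state of a dissolved species is the reference concentration at which its free energy is quoted, with every molecule held at the same molar concentration. On that footing the harmonic treatment yields a barrier that comes to 17.0 kcal/mol in free energy (harmonic, 1 M) above the separated molecules at ωB97M-V/def2-TZVP//B3LYP-D3(BJ)/def2-SVP in the gas phase. The Grimme treatment of the low modes yields a barrier that comes to 17.6 kcal/mol in free energy (low modes after Grimme, 1 M) above the separated molecules at ωB97M-V/def2-TZVP//B3LYP-D3(BJ)/def2-SVP in the gas phase.

Then ask where the count starts. From the complex the step has a barrier that comes to 11.5 kcal/mol in electronic energy above the complex of the two partners at ωB97M-V/def2-TZVP//B3LYP-D3(BJ)/def2-SVP in the gas phase. The same zero in free energy gives a barrier that comes to 14.5 kcal/mol in free energy (harmonic, 1 atm) above the complex of the two partners at ωB97M-V/def2-TZVP//B3LYP-D3(BJ)/def2-SVP in the gas phase. Counted from the complex of the two partners the barrier in electronic energy at B3LYP-D3(BJ)/def2-SVP in the gas phase is 6.7 kcal/mol higher than counted from the separated molecules. One caution: in a basis of this size each partner borrows the other's basis functions once the two are close, which lowers the complex and the transition state by a few kcal/mol against the separated molecules (basis-set superposition).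

Last, see where the step leads. The path ends with a reaction energy that comes to -91.8 kcal/mol in electronic energy between the minima at the two ends of the path at ωB97M-V/def2-TZVP//B3LYP-D3(BJ)/def2-SVP in the gas phase. Next comes a reaction energy that comes to -87.8 kcal/mol in electronic energy between the minima at the two ends of the path at B3LYP-D3(BJ)/def2-SVP in the gas phase. The step also has a reaction energy that comes to -97.1 kcal/mol in electronic energy between the separate, relaxed molecules of the two sides at ωB97M-V/def2-TZVP//B3LYP-D3(BJ)/def2-SVP in the gas phase. The blind forecast of -63.0 kcal/mol for the reaction energy in electronic energy between the separate, relaxed molecules of the two sides at ωB97M-V/def2-TZVP//B3LYP-D3(BJ)/def2-SVP in the gas phase turned out 34.1 kcal/mol too high.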